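We start with what the forecaster had in front of it: the two structures, the bonds that change, the level and the medium. It had no computed barrier, no computed length and no computed charge. So we put on the board only what it could read.

On the board goes the step: `COC(=O)[N-:6][N+:3](C)=[CH2:2].CN(C)[CH:5]=[CH2:9]>>COC(=O)[N:6]1[N:3](C)[CH2:2][C@H:5](N(C)C)[CH2:9]1`.

The step drawn here, read from left to right, is a 1,3-dipolar cycloaddition of an azomethine imine to an alkene.

Partner A is `[CH2:2]=[N+:3](C)[N-:6]C(=O)OC`, which bears C2, N3 and N6, and partner B is `[CH2:9]=[CH:5]N(C)C`, which bears C5 and C9.

Let us read the drawing slowly. N6 carries the methyl ester group and the formal minus charge, N3 carries a methyl group and the formal plus charge, and C2 is the methylene end of the dipole. C5 bears the dimethylamino group, and C9 is the methylene end of the alkene. Two bonds form, C2-C5 and N6-C9, and the product is a five-membered ring. C2-N3 drops to a single bond, and so does C5-C9.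

Now we follow the forecaster's thinking. The forecaster reasoned that the ester group on N6 would make the dipole the acceptor. It reasoned that the dimethylamino group would make the alkene the donor and concentrate nucleophilic character on C9. The forecaster thought that this orientation would pair nucleophilic C9 with nucleophilic N6 and electrophilic C2 with the less nucleophilic C5. It judged that pairing a polarity mismatch. The forecaster expected C2-C5 to be the more advanced bond and N6-C9 to lag, so C2-C5 should be the shorter of the two at the saddle point. The forecaster reasoned that a large acceptor coefficient on C2 would help that bond along. The forecaster expected an early saddle point with long forming bonds because the donor should be strong and the step should release a great deal of energy. The forecaster reasoned that the strong donor would keep the barrier down and that the mismatch would keep it from vanishing.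

Let us go to the optimised saddle point and begin with the lengths. The structure has C2-C5 measuring 2.22 Å at the transition state.

The forecast of 2.20 Å for C2-C5 came out 0.02 Å too short, which counts as a hit.

At the other end of the dipole, the structure has N6-C9 measuring 2.14 Å.

The forecast of 2.45 Å for N6-C9 came out 0.31 Å too long. The guess that C2-C5 would be the shorter of the two forming bonds did not hold.

For scale, we write beside these the finished ring, with C2-C5 measuring 1.55 Å at the product end of the path and N6-C9 measuring 1.46 Å.

How far have the bonds come at the saddle point? The bond orders are of Wiberg's kind, in the IAO basis and the charges are IAO charges, at B3LYP-D3(BJ)/def2-SVP. The board now gets a bond order of 0.37 for C2-C5 at the transition state and a bond order of 0.35 for N6-C9. The two old bonds carry a bond order of 1.35 for C2-N3 and a bond order of 1.47 for C5-C9. In terms of progress, C2-C5 has made 39% of its change in bond order, and N6-C9 has made 36% of its change in bond order. The two forming bonds have made 37% of their change in bond order on average.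

On the look of the saddle point, the blind forecast that the transition state would be early holds: the saddle point is early.

That leaves the energies. Unless something else is named, barriers are counted from the separated molecules and given in electronic energy, in the gas phase, at ωB97M-V/def2-TZVP//B3LYP-D3(BJ)/def2-SVP. For the whole step, the calculation arrives at a reaction energy of -45.3 kcal/mol in electronic energy between the separate, relaxed molecules of the two sides at ωB97M-V/def2-TZVP//B3LYP-D3(BJ)/def2-SVP in the gas phase.

How high is the climb? We write the cost of the shapes first, and the bill opens with 13.7 kcal/mol of electronic energy to distort partner A into its transition-state shape at B3LYP-D3(BJ)/def2-SVP in the gas phase. Next comes 9.2 kcal/mol of electronic energy to distort partner B into its transition-state shape at B3LYP-D3(BJ)/def2-SVP in the gas phase. Against these stands an electronic interaction energy of -14.9 kcal/mol between the two distorted partners at the transition state at B3LYP-D3(BJ)/def2-SVP in the gas phase. The 13.7 kcal/mol of electronic energy to distort partner A, the 9.2 kcal/mol of electronic energy to distort partner B and the electronic interaction energy of -14.9 kcal/mol between them add up to the barrier of 8.0 kcal/mol in electronic energy above the separated molecules at B3LYP-D3(BJ)/def2-SVP in the gas phase.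

The figure that we circle on the board is a barrier that comes to 13.2 kcal/mol in electronic energy above the separated molecules at ωB97M-V/def2-TZVP//B3LYP-D3(BJ)/def2-SVP in the gas phase.

The blind forecast of 14.0 kcal/mol for the barrier in electronic energy above the separated molecules at ωB97M-V/def2-TZVP//B3LYP-D3(BJ)/def2-SVP in the gas phase came out 0.8 kcal/mol too high, which counts as a hit.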